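What can be said of this molecule with nothing but the drawing in hand? The reaction as drawn is `C#[C:7][NH:1][CH:5]=[O:4]>>[H]/[N:1]=[CH:5]/[O:4][C:7]#C`. On the left, N1 carries three things: a hydrogen, the carbon C5 of a formyl group, and C7, the inner carbon of an ethynyl group. C5 in turn carries its own hydrogen and a double bond to O4. On the right, the ethynyl group stands on O4, and N1 is left with its hydrogen and C5. The carbon-carbon triple bond is drawn on both sides.

Four bonds are in play. C7-O4 forms. N1-C7 breaks. N1-C5 rises to a double bond, and C5-O4 drops to a single bond. N1, C5, O4 and C7 are the reacting atoms, and at the transition state they form a ring of four atoms.

The drawing carries no energy, no distance and no bond order, and a sceptic takes nothing from it beyond this list. Three things remain open. How high does the transition state stand? Where on the path does it lie? Do C7-O4 and N1-C7 change together or one after the other?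

Each answer has to come from a number, and each number needs its terms stated. Energies are given in electronic energy at B3LYP-D3(BJ)/def2-SVP in the gas phase, unless something else is named, and a barrier is counted from the minimum at the reactant end of the path. Bond orders are Wiberg bond orders in the IAO basis and charges are IAO charges.

The atom to watch is C7, with its bonds to O4 and N1. What do those two bonds look like at a point on the way up? At 25% of the stretch of the path in which the bonds change the electronic energy at B3LYP-D3(BJ)/def2-SVP in the gas phase is 49.7 kcal/mol above the minimum at the reactant end of the path, with C7-O4 at 1.79 Å (bond order 0.32), N1-C7 at 1.43 Å (1.00).

The top of the path comes next, and its place has to be established. Where does the transition state lie? The transition state lies at 59% of the stretch of the path in which the bonds change, and judged by how far the bond changes have come, the transition state is late. The bonds at C7 need the same inspection at that point. At 59% of the stretch of the path in which the bonds change the electronic energy at B3LYP-D3(BJ)/def2-SVP in the gas phase is 68.1 kcal/mol above the minimum at the reactant end of the path, with C7-O4 at 1.48 Å (bond order 0.80), N1-C7 at 1.72 Å (0.58). Which of the two bonds stands further along there? At the transition state, N1-C7 is less advanced than C7-O4.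

How high is that point, counted from the reactant end? The calculation finds a barrier in electronic energy above the minimum at the reactant end of the path at B3LYP-D3(BJ)/def2-SVP in the gas phase that comes to 68.1 kcal/mol. Right beside it stands a barrier in electronic energy above the minimum at the reactant end of the path at ωB97M-V/def2-TZVP//B3LYP-D3(BJ)/def2-SVP in the gas phase that comes to 66.0 kcal/mol.

That leaves the sequence. Do the two bonds at C7 move as one, or does one wait for the other? Along the path N1-C7 lags behind C7-O4. Each bond has its own mark on the path: C7-O4 reaches half of its change at 38% of the stretch of the path in which the bonds change, and N1-C7 reaches half of its change at 60% of that stretch. How many stages does the path have? Along the path the bonds change in one stage.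

One more look is owed to the far side of the transition state. What stands at C7 there? At 75% of the stretch of the path in which the bonds change the electronic energy at B3LYP-D3(BJ)/def2-SVP in the gas phase is 61.8 kcal/mol above the minimum at the reactant end of the path, with C7-O4 at 1.41 Å (bond order 0.93), N1-C7 at 1.90 Å (0.30). The point at 75% of that stretch is not the path's end: its energy stands 36.3 kcal/mol above the minimum at the product end of the path. The reaction has a reaction energy of 25.5 kcal/mol in electronic energy between the minima at the two ends of the path at B3LYP-D3(BJ)/def2-SVP in the gas phase.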